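Which bonds have to be made and broken in `C/[CH:1]=[CH:8]/[CH-:6][N+:4](c1cccnc1)=[CH2:5]>>C[C@H:1]1[CH2:5][N:4](c2cccnc2)[CH:6]=[CH:8]1`? C5-C1 is the one new bond. No bond breaks as drawn. C6-C8 rises to a double bond, while N4-C5 and C8-C1 each drop to a single bond. The product carries a five-membered ring, with the methyl group on C1 and the pyridine ring on N4. As drawn, from left to right, this step is a 1,5-electrocyclisation of a C-vinyl azomethine ylide.

Two things are open. How high is the saddle point between these two ends, and how far does that height depend on what is being counted? A sceptic asks for the terms of the count ahead of any value: unless something else is named, an energy here is an electronic energy at ωB97M-V/def2-TZVP on geometries from B3LYP-D3(BJ)/def2-SVP in the gas phase and a barrier is counted from the reactant at its lowest located minimum. For this step the calculation finds a 7.6 kcal/mol barrier at ωB97M-V/def2-TZVP//B3LYP-D3(BJ)/def2-SVP in the gas phase, in electronic energy, above the reactant at its lowest located minimum.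

That value holds electronic energy alone. What has to be known next is what each added term does to it. The zero-point energy comes in, and the step shows a 7.9 kcal/mol barrier at ωB97M-V/def2-TZVP//B3LYP-D3(BJ)/def2-SVP in the gas phase, in electronic energy with zero-point energy, above the reactant at its lowest located minimum. What about the enthalpy? Here the step shows a 7.3 kcal/mol barrier at ωB97M-V/def2-TZVP//B3LYP-D3(BJ)/def2-SVP in the gas phase, in enthalpy, above the reactant at its lowest located minimum.

A free energy asks for two choices: how the low modes are treated and which standard state applies. With harmonic modes, the computed value is an 8.8 kcal/mol barrier at ωB97M-V/def2-TZVP//B3LYP-D3(BJ)/def2-SVP in the gas phase, in free energy (harmonic, 1 atm), above the reactant at its lowest located minimum. Treating the low modes apart, the calculation arrives at an 8.6 kcal/mol barrier at ωB97M-V/def2-TZVP//B3LYP-D3(BJ)/def2-SVP in the gas phase, in free energy (low modes after Grimme, 1 atm), above the reactant at its lowest located minimum. The standard state of a free energy is the reference concentration or pressure to which every species is referred when that free energy is quoted. Does this choice matter here? The harmonic count on the molar state comes to an 8.8 kcal/mol barrier at ωB97M-V/def2-TZVP//B3LYP-D3(BJ)/def2-SVP in the gas phase, in free energy (harmonic, 1 M), above the reactant at its lowest located minimum. The low-mode count on that state comes to an 8.6 kcal/mol barrier at ωB97M-V/def2-TZVP//B3LYP-D3(BJ)/def2-SVP in the gas phase, in free energy (low modes after Grimme, 1 M), above the reactant at its lowest located minimum.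

Now keep the structures and vary the method. Level after level on the same structures (the saddle point and the minima on both sides, from B3LYP-D3(BJ)/def2-SVP), the barrier in electronic energy above the reactant at its lowest located minimum in the gas phase reads 9.0 kcal/mol at B3LYP-D3(BJ)/def2-SVP, 8.5 kcal/mol at B3LYP-D3(BJ)/6-31G(d), 8.1 kcal/mol at PBE0-D3(BJ)/def2-SVP, 8.4 kcal/mol at PBE0-D3(BJ)/def2-TZVP and 7.6 kcal/mol at ωB97M-V/def2-TZVP. Each change then has to be sized against the level of the geometries. Staying with one functional, in electronic energy in the gas phase, the change from B3LYP-D3(BJ)/def2-SVP to B3LYP-D3(BJ)/6-31G(d)//B3LYP-D3(BJ)/def2-SVP moves the barrier, counted from the reactant at its lowest located minimum, by 0.5 kcal/mol: the two values count as about the same. Turning to another functional, in electronic energy in the gas phase, the change from B3LYP-D3(BJ)/def2-SVP to PBE0-D3(BJ)/def2-SVP//B3LYP-D3(BJ)/def2-SVP moves the barrier, counted from the reactant at its lowest located minimum, by 0.9 kcal/mol: the two values count as about the same. With a further basis set, in electronic energy in the gas phase, the change from B3LYP-D3(BJ)/def2-SVP to PBE0-D3(BJ)/def2-TZVP//B3LYP-D3(BJ)/def2-SVP moves the barrier, counted from the reactant at its lowest located minimum, by 0.6 kcal/mol: the two values count as about the same.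

One question remains: what does a surrounding continuum do? Two solvents and two continuum models make four checks. Here, going from the gas phase to a conductor-like polarizable continuum model of acetonitrile at B3LYP-D3(BJ)/def2-SVP, in electronic energy, moves the barrier, counted from the reactant at its lowest located minimum, by 0.2 kcal/mol: the two values count as about the same. Next, going from the gas phase to the SMD (solvation model based on density) continuum model of acetonitrile at B3LYP-D3(BJ)/def2-SVP, in electronic energy, moves the barrier, counted from the reactant at its lowest located minimum, by 0.5 kcal/mol: the two values count as about the same. Then, going from the gas phase to a conductor-like polarizable continuum model of toluene at B3LYP-D3(BJ)/def2-SVP, in electronic energy, moves the barrier, counted from the reactant at its lowest located minimum, by 0.1 kcal/mol: the two values count as about the same. Lastly, going from the gas phase to the SMD (solvation model based on density) continuum model of toluene at B3LYP-D3(BJ)/def2-SVP, in electronic energy, moves the barrier, counted from the reactant at its lowest located minimum, by 0.2 kcal/mol: the two values count as about the same.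

Where does the step lead? The path has a reaction energy of -48.7 kcal/mol at ωB97M-V/def2-TZVP//B3LYP-D3(BJ)/def2-SVP in the gas phase, in electronic energy, between the minima at the two ends of the path. It also has a reaction energy of -43.0 kcal/mol at B3LYP-D3(BJ)/def2-SVP in the gas phase, in electronic energy, between the minima at the two ends of the path.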